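The forecaster could see the two drawn structures, the list of bonds that change, and the method by which the step was to be treated. No energy, no length and no bond order of the calculation was available to it. The reactant `C[N:7]=[C:1]=[N:9]/[CH:4]=[CH:2]/N` is an open chain. A methyl group stands on N7, N7 is joined to C1, C1 to N9, N9 to C4 and C4 to C2, and C2 carries an amino group. In the product `C[N:7]1[C-:1]=[N+:9]=[CH:4][CH:2]1N` the two ends of this chain are joined, so a ring of five atoms closes. C2-N7 forms, and it is the only bond that is new as drawn. No bond of the chain is cut. The drawn product carries a formal negative charge on C1 and a formal positive charge on N9.

The forecaster counted two of the chain's three pi bonds and the lone pair of N7. It reasoned that the closure should therefore run as a pericyclic cyclization of these electrons over the five atoms. The forecaster thought that the product should lie above the reactant in energy, although it expected the two nitrogen atoms next to C1 to steady the divalent carbon. The forecaster argued that the amino group on C2 would push electron density toward C2 and so work against the incoming lone pair. The methyl group on N7 was expected to make up for part of that effect. The forecaster held that bending the cumulated unit and turning the chain into a closing arrangement would cost energy as well. From these points a barrier was guessed. For the new bond the forecaster expected a distance of the kind it thought proper to a carbon-nitrogen bond forming in a pericyclic closure. The forecaster reasoned that the energy of the product would pull the transition state toward the product side, while the pericyclic character would hold it back. A transition state midway along the path was therefore the expected outcome.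

In the calculation the path runs in one stage. The saddle point that it locates has a single imaginary frequency of 306i cm-1, and its reacting atoms form the ring of five. The calculation places C2-N7 at 2.05 Å at the transition state; the finished ring has C2-N7 at 1.48 Å at the product end of the path. How far the electrons have moved at that point is a matter of bond orders, and bond orders are Wiberg bond orders in the IAO basis and charges are IAO charges, at B3LYP-D3(BJ)/def2-SVP. The calculation gives a C2-N7 bond order of 0.41 at the transition state, and C2-N7 stands at 43% of its change in bond order. Around the ring it finds an N7-C1 bond order of 1.78, an N9-C1 bond order of 1.32 and a C4-C2 bond order of 1.18. The remaining link of the chain shows a C4-N9 bond order of 1.61. The charges at the two joining atoms come next. The calculation finds N7 with a charge of -0.31 e at the reactant end of the path and C2 with a charge of -0.05 e. At the saddle point it finds N7 with a charge of -0.20 e at the transition state and C2 with a charge of -0.01 e.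

The remaining question is what the closure costs. For the energies, the level is M06-2X/def2-TZVP//B3LYP-D3(BJ)/def2-SVP in the gas phase and the energies are given in electronic energy, unless something else is named; a barrier is counted from the minimum at the reactant end of the path. The calculation gives a barrier of 52.3 kcal/mol in electronic energy above the minimum at the reactant end of the path at M06-2X/def2-TZVP//B3LYP-D3(BJ)/def2-SVP in the gas phase. For the step as a whole it gives a reaction energy of 25.5 kcal/mol in electronic energy between the minima at the two ends of the path at M06-2X/def2-TZVP//B3LYP-D3(BJ)/def2-SVP in the gas phase.

The guesses can now be taken one by one. On the new bond: the blind forecast of 2.05 Å for C2-N7 at the transition state came out exactly right, which counts as a hit. On the place of the saddle point along the path: the blind forecast that the transition state would be central holds: this is a central transition state. On the height of the climb: the blind forecast of 26.0 kcal/mol for the barrier in electronic energy above the minimum at the reactant end of the path at M06-2X/def2-TZVP//B3LYP-D3(BJ)/def2-SVP in the gas phase came out 26.3 kcal/mol too low.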